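The reactant `C[C@@H:2]([CH:5]=O)[C@@H:6](N)[CH3:7]` is a four-carbon chain bearing three kinds of group around the reacting atoms. C2 carries a methyl group and the aldehyde carbon C5, which is doubly bonded to oxygen. Its neighbour C6 carries the amino group and the methyl carbon C7. The products are the enamine `C/[CH:2]=[CH:6]/N` and acetaldehyde, `O=[CH:5][CH3:7]`. To get from one side to the other, C6-C7 breaks and C2-C5 breaks, while C7-C5 forms and C6-C2 rises to a double bond. The four atoms C2, C5, C7 and C6 make up the ring of four atoms at the transition state, and the methyl group is what crosses it.

What would one expect from these structures alone? The forecaster reasoned that a saturated carbon is a poor migrating group, since it would have to be bonded to both partners at once through a directional orbital. It thought that the amino group on C6 and the carbonyl oxygen on C5 would polarise the flow of electrons in a helpful direction, but it judged that this help would not change the picture. The forecaster argued that the products should offer hardly any driving force, so a very high barrier was expected. Because the methyl group would be handed across directly, the forecaster pictured the loss of its old bond and the making of its new one as coupled, and the two were expected to advance in step. The transition state should then sit midway, with the methyl group bridging its two partners. The descent was expected to run directly to the separated products, with no intermediate shoulder.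

Two conventions are needed for the journey along the path. For the energies, energies are given in electronic energy at B3LYP-D3(BJ)/def2-SVP in the gas phase, unless something else is named, and a barrier is counted from the minimum at the reactant end of the path. For the bonding, the charges are IAO charges and the bond orders are of Wiberg's kind, in the IAO basis.

The place to look at the reactant end is the methyl carbon C7 and its two partners, C6 and C5. In the calculation, 3% into the stretch of the path in which the bonds change, the electronic energy at B3LYP-D3(BJ)/def2-SVP in the gas phase stands at 31.7 kcal/mol above the minimum at the reactant end of the path; C7-C5 is 2.42 Å long (bond order 0.04), C6-C7 is 1.82 Å long (0.89), C2-C5 is 1.51 Å long (0.95).

Next comes the top of the path, where the question is how high the saddle point stands. The path's own level yields a barrier in electronic energy above the minimum at the reactant end of the path at B3LYP-D3(BJ)/def2-SVP in the gas phase that comes to 70.3 kcal/mol. A single-point refinement on the same geometry yields a barrier in electronic energy above the minimum at the reactant end of the path at ωB97M-V/def2-TZVP//B3LYP-D3(BJ)/def2-SVP in the gas phase that comes to 74.0 kcal/mol. On the height, the blind forecast of 72.0 kcal/mol for the barrier in electronic energy above the minimum at the reactant end of the path at B3LYP-D3(BJ)/def2-SVP in the gas phase was 1.7 kcal/mol too high, which counts as a hit.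

Where along the bond changes does this saddle point lie? The transition state lies at 45% of the stretch of the path in which the bonds change. The blind forecast that the transition state would be central holds: judged by how far the bond changes have come, the transition state is central.

The backbone bond C2-C5 deserves attention next, set against the bonds of the migrating methyl group. Here the computed path is explicit: along the path C6-C7 changes before C2-C5. Likewise, along the path C2-C5 lags behind C7-C5. Concerning the two bonds of the methyl group itself, the blind forecast that the two bonds would change together along the path is left without a verdict here.

At the product end the thing to inspect is the contact between C2 and C5, and whether C7 keeps any tie to C6. The optimised path shows that 99% into the stretch of the path in which the bonds change, the electronic energy at B3LYP-D3(BJ)/def2-SVP in the gas phase stands at 29.2 kcal/mol above the minimum at the reactant end of the path; C7-C5 is 1.52 Å long (bond order 0.99), C6-C7 is 2.77 Å long (0.00), C2-C5 is 2.31 Å long (0.14).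

There remains the form of the path as a whole. The blind forecast that the path would run in one stage holds: along the path the bonds change in one stage.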